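Start at the reactant end of the path, with the two partners as drawn and all their bonds still as written: `[CH2-][N+]#Cc1ccccc1` and `CC#CC(F)(F)F`. With the reacting atoms labelled, the whole change reads `c1ccc([C:3]#[N+:5][CH2-:1])cc1.C[C:6]#[C:9]C(F)(F)F>>C[C:6]1=[C:9](C(F)(F)F)[CH2:1][N:5]=[C:3]1c1ccccc1`. As drawn, from left to right, this step is a 1,3-dipolar cycloaddition of a nitrile ylide to an alkyne.

Take the first molecule atom by atom. A phenyl ring stands on C3. C3 is joined by a triple bond to N5, which carries a formal plus charge. N5 is joined by a single bond to C1, a methylene end with a formal minus charge. So C3, N5 and C1 make a chain with a carbon at each end, and those two ends are the atoms that take the new bonds. In the second molecule C6 and C9 share a triple bond; C6 carries a methyl group and C9 a trifluoromethyl group.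

Now read the right-hand side of the drawing. Two bonds form: C3-C6 and C1-C9. C6-C9 and C3-N5 are each drawn as a triple bond on the left and as a double bond on the right. The drawn product `C[C:6]1=[C:9](C(F)(F)F)[CH2:1][N:5]=[C:3]1c1ccccc1` holds a five-membered ring that carries the phenyl, methyl and trifluoromethyl groups. Going round that ring, one meets C1, N5, C3, C6 and C9.

For the energies, what follows is electronic energy at B3LYP-D3(BJ)/def2-SVP in the gas phase, with each barrier counted from the complex of the two partners, wherever nothing else is named. For the bonds, bond orders are Wiberg bond orders in the IAO basis.

Look at the gaps between C3 and C6 and between C1 and C9, the atoms that must join. Once 24% of the stretch of the path in which the bonds change lies behind, the electronic energy at B3LYP-D3(BJ)/def2-SVP in the gas phase has come to 9.8 kcal/mol above the complex of the two partners; C3-C6 measures 2.56 Å (bond order 0.16), C1-C9 measures 2.56 Å (0.14).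

Where does the transition state lie? The transition state lies at 29% of the stretch of the path in which the bonds change. And how high is it? The calculation puts it at a barrier of 10.0 kcal/mol at B3LYP-D3(BJ)/def2-SVP in the gas phase, in electronic energy, above the complex of the two partners, with a barrier of 10.3 kcal/mol at ωB97M-V/def2-TZVP//B3LYP-D3(BJ)/def2-SVP in the gas phase, in electronic energy, above the complex of the two partners beside it.

How far have the two forming bonds come at that point? Early or late is judged here by the bond orders: on average the two forming bonds have come 18% of their way at the transition state (early under 40%, late over 60%), which makes it early; the place on the way, in per cent of the stretch, is a second measure. The path has a single stage.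

Now look at C1 and C9 again, and at C3 and C6. Once 75% of the stretch of the path in which the bonds change lies behind, the electronic energy at B3LYP-D3(BJ)/def2-SVP in the gas phase has come to 27.4 kcal/mol below the complex of the two partners; C3-C6 measures 2.02 Å (bond order 0.76), C1-C9 measures 1.73 Å (0.86). The point at 75% of that stretch is not the path's end: its energy stands 57.9 kcal/mol above the minimum at the product end of the path. For the step as drawn, the calculation gives a -85.3 kcal/mol reaction energy at B3LYP-D3(BJ)/def2-SVP in the gas phase, in electronic energy, between the minima at the two ends of the path.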